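`O=[C:5]1[CH2:3][C@@:7](c2ccccc2)(c2ccc(Br)cc2)[O:4]1`

How much can one group on C7 do to the barrier when a four-membered ring sheds carbon dioxide?

I begin with what is drawn. The 4-bromophenyl member is `O=[C:5]1[CH2:3][C@@:7](c2ccccc2)(c2ccc(Br)cc2)[O:4]1`. Its ring holds four atoms: C3, C5, O4 and C7. C5 carries the carbonyl oxygen, C3 is a methylene, and C7 bears a phenyl group and the 4-bromophenyl group. The cyanomethyl member is `N#CC[C@:7]1(c2ccccc2)[CH2:3][C:5](=O)[O:4]1`. I read the same ring there, and the same phenyl group on C7. One thing is different: a cyanomethyl group stands where the 4-bromophenyl group stood.

Now the reaction, written out for the 4-bromophenyl member: `O=[C:5]1[CH2:3][C@@:7](c2ccccc2)(c2ccc(Br)cc2)[O:4]1>>O=[C:5]=[O:4].Brc1ccc([C:7](c2ccccc2)=[CH2:3])cc1`. I take the bonds one at a time. C3-C5 breaks. C7-O4 breaks. C3-C7 rises to a double bond. O4-C5 rises to a double bond. C5 and O4 leave as carbon dioxide, and C3 and C7 remain as the two ends of an alkene.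

Where does the change sit? Directly on a reacting atom. C7 is one end of a breaking bond and one end of the new double bond. I commit to that and turn to the open question: what does the swap do to the barrier?

I need an energy scale for this. Unless something else is named, an energy here is an electronic energy at ωB97M-V/def2-TZVP on geometries from B3LYP-D3(BJ)/def2-SVP in the gas phase, and a barrier is counted from the reactant at its lowest located minimum. For the swap on C7, going from the 4-bromophenyl member to the cyanomethyl member raises the barrier in electronic energy above the reactant at its lowest located minimum at ωB97M-V/def2-TZVP//B3LYP-D3(BJ)/def2-SVP in the gas phase by 5.5 kcal/mol, from 34.8 kcal/mol to 40.3 kcal/mol.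

Next I look at each member's transition state. Charges are IAO charges and bond orders are Wiberg bond orders in the IAO basis, at B3LYP-D3(BJ)/def2-SVP. Which of the two breaking bonds has come further, and is it the same one in both members? I start with C7-O4, the bond on the changed atom, and set it against C3-C5. At the transition state of the 4-bromophenyl member, C7-O4 is further along than C3-C5, and at the transition state of the cyanomethyl member, C7-O4 is further along than C3-C5.

Where on the path does each saddle point sit? The transition state is central in both members.

Now I put the two members side by side, atom by atom. The two members are about the same in the C3-C5 distance, the C7-O4 distance, the charge on C3, the charge on O4 and the charge on C5, all at the transition state. C7 is the reacting atom left out of that list. What charge does it carry, with the changed group attached? The charge on C7 at the transition state of the cyanomethyl member, 0.24 e, is more positive than that at the transition state of the 4-bromophenyl member, 0.21 e.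

Now the end of the step. The alkene is `C=C(c1ccccc1)c1ccc(Br)cc1` in one member and `C=C(CC#N)c1ccccc1` in the other, and carbon dioxide leaves in both. The reaction energy in electronic energy between the separate, relaxed molecules of the two sides at ωB97M-V/def2-TZVP//B3LYP-D3(BJ)/def2-SVP in the gas phase for the 4-bromophenyl member, -10.7 kcal/mol, is lower than that for the cyanomethyl member, -7.8 kcal/mol.

One check remains: the barriers from the method that built the geometries. The barrier in electronic energy above the reactant at its lowest located minimum at B3LYP-D3(BJ)/def2-SVP in the gas phase for the cyanomethyl member, 33.1 kcal/mol, is higher than that for the 4-bromophenyl member, 27.2 kcal/mol.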